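Notes to self on the cycloaddition `C[Si](C)(C)[CH:5]=[N+:8]=[N-:6].C/[CH:4]=[CH:9]/C=O>>C[Si](C)(C)[C@@H:5]1[N:8]=[N:6][C@@H:4](C)[C@@H:9]1C=O`. The forecaster could see the two drawn reactants, the drawn product, the bonds that change, and the level and medium asked for. It saw no energy, no length and no bond order from the calculation. To fix names: partner A is `C[Si](C)(C)[CH:5]=[N+:8]=[N-:6]`, which bears C5, N6 and N8, and partner B is `C/[CH:4]=[CH:9]/C=O`, which bears C4 and C9.

What the drawings alone say. C5-C9 forms and N6-C4 forms, so a ring of five atoms closes: C5, N8, N6, C4 and C9. In the product the trimethylsilyl group stands on C5, the methyl group on C4 and the aldehyde group on C9. C9-C4 drops to a single bond, and C5-N8 drops to a single bond as well.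

Now the forecast. The forecaster reasoned that the main frontier interaction runs from the occupied orbital of the diazo compound to the empty orbital of the enal. It thought that the weight of both orbitals is greatest on C5 and C9 (a mistake for the enal, whose empty orbital is largest on the β carbon C4), so it expected the carbon-carbon contact to be the shorter of the two at the saddle point. The forecaster mistook C4, in fact the more electrophilic end of the alkene, for the weaker electrophilic site, and argued from this and from the donating methyl group on C4 that the nitrogen-carbon contact should still be long there. For the barrier, the forecaster judged the electronic part to be small, since it thought the enal a good acceptor and the diazo carbon a fair nucleophile. It reasoned that bringing two free molecules into one should add an entropy penalty on top. With neither new bond expected to be complete, and with heat expected to be released on ring closure, the forecaster concluded that the transition state would be early.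

On to the calculation, geometry before energy. The path has a single stage, and the saddle point is marked by a single imaginary frequency of 434i cm-1. The optimised structure has C5-C9 at 2.25 Å at the transition state. The forecast of 2.22 Å for C5-C9 was 0.03 Å too short, which counts as a hit. The other new contact comes out as N6-C4 at 2.06 Å. For this nitrogen-carbon distance, the forecast of 2.75 Å for N6-C4 was 0.69 Å too long. For reference, the finished ring has C5-C9 at 1.56 Å at the product end of the path and N6-C4 at 1.49 Å.

Next question: how far along is the bonding? Convention for this part: charges are IAO charges and bond orders are Wiberg bond orders in the IAO basis, at B3LYP-D3(BJ)/def2-SVP. In these terms, C5-C9 has covered 37% of the way to its product bond order at the transition state, and N6-C4 has covered 44% of the way to its product bond order. Averaged over both, the two forming bonds have made 41% of their change in bond order on average, and the structure shows a synchronicity of 0.92 at the transition state. As to where the saddle point sits on the path, the blind forecast that the transition state would be early does not hold: this is a central transition state.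

Charge flow between the two molecules, worth keeping beside the orbital energies: partner A has given up 0.13 e of charge at the transition state. On the orbital side, the gap from the HOMO of partner A to the LUMO of partner B at B3LYP-D3(BJ)/def2-SVP, 4.3 eV, is smaller than the gap from the HOMO of partner B to the LUMO of partner A at B3LYP-D3(BJ)/def2-SVP, 5.8 eV.

Finally the energies. Convention: energies are given in free energy (harmonic, 1 atm) at ωB97M-V/def2-TZVP//B3LYP-D3(BJ)/def2-SVP in the gas phase, unless something else is named, and a barrier is counted from the separated molecules. Ring closure comes with a -9.2 kcal/mol reaction energy in free energy (harmonic, 1 atm) between the separate, relaxed molecules of the two sides at ωB97M-V/def2-TZVP//B3LYP-D3(BJ)/def2-SVP in the gas phase. The height depends on the functional and basis, so I keep two other values for comparison. One is a barrier of 27.0 kcal/mol in free energy (harmonic, 1 atm) above the separated molecules at B3LYP-D3(BJ)/def2-SVP in the gas phase. Another is a barrier of 34.7 kcal/mol in free energy (harmonic, 1 atm) above the separated molecules at ωB97X-D/def2-TZVP//B3LYP-D3(BJ)/def2-SVP in the gas phase. The reference value for these notes is a barrier of 32.3 kcal/mol in free energy (harmonic, 1 atm) above the separated molecules at ωB97M-V/def2-TZVP//B3LYP-D3(BJ)/def2-SVP in the gas phase. Against that value, the blind forecast of 22.0 kcal/mol for the barrier in free energy (harmonic, 1 atm) above the separated molecules at ωB97M-V/def2-TZVP//B3LYP-D3(BJ)/def2-SVP in the gas phase was 10.3 kcal/mol too low.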